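What sits on the reacting atoms? In `o1[cH:6][cH:7][cH:8][cH:9]1` the carbons C6 and C9 are the two ring carbons bonded to the ring oxygen, with C7 and C8 between them. In `O=C1C=C(Cl)C(=O)[CH:5]=[CH:4]1` C4 and C5 are each bonded to a carbonyl carbon and carry one hydrogen each; the chlorine stands on the other double bond of that ring. The product is `O=C1C=C(Cl)C(=O)[C@@H:5]2[C@H:9]3O[C@H:6]([CH:7]=[CH:8]3)[C@H:4]12`.

Which bonds must change? C6-C4 forms and C9-C5 forms. C7-C8 rises to a double bond, while C6-C7 drops to a single bond, C8-C9 drops to a single bond and C4-C5 drops to a single bond. The reacting atoms make a ring of six atoms at the transition state, and its shape is endo.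

How high should the climb be? The forecaster reasoned that the two carbonyl groups beside C4 and C5, helped by the chlorine, should ease the attack. It reasoned that the five-membered ring would be a reluctant partner because it has to give up the stabilisation of its cyclic conjugation. For the reaction energy the forecaster expected the gain from the new single bonds to be cut back by that same loss and by the bridged skeleton.

A convention comes before any energy: what follows is electronic energy at ωB97M-V/def2-TZVP on geometries from B3LYP-D3(BJ)/def2-SVP in the gas phase wherever nothing else is named, with each barrier counted from the separated molecules. For this saddle point the calculation finds a barrier of 13.4 kcal/mol in electronic energy above the separated molecules at ωB97M-V/def2-TZVP//B3LYP-D3(BJ)/def2-SVP in the gas phase. On the barrier, the blind forecast of 15.0 kcal/mol for the barrier in electronic energy above the separated molecules at ωB97M-V/def2-TZVP//B3LYP-D3(BJ)/def2-SVP in the gas phase lies 1.6 kcal/mol over the calculated value and counts as a hit. The blind forecast of -14.0 kcal/mol for the reaction energy in electronic energy between the separate, relaxed molecules of the two sides at ωB97M-V/def2-TZVP//B3LYP-D3(BJ)/def2-SVP in the gas phase lies 1.9 kcal/mol under the calculated value and counts as a hit.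

What does the kind of energy do to this number? With vibrations at their zero point included, the result is a barrier of 14.5 kcal/mol in electronic energy with zero-point energy above the separated molecules at ωB97M-V/def2-TZVP//B3LYP-D3(BJ)/def2-SVP in the gas phase. The next kind gives a barrier of 13.9 kcal/mol in enthalpy above the separated molecules at ωB97M-V/def2-TZVP//B3LYP-D3(BJ)/def2-SVP in the gas phase. The free energy of activation is the difference in free energy between the transition state and the starting molecules, thermal and entropy terms included. Here it comes out as a barrier of 27.3 kcal/mol in free energy (harmonic, 1 atm) above the separated molecules at ωB97M-V/def2-TZVP//B3LYP-D3(BJ)/def2-SVP in the gas phase. Treating the low modes differently leads to a barrier of 27.8 kcal/mol in free energy (low modes after Grimme, 1 atm) above the separated molecules at ωB97M-V/def2-TZVP//B3LYP-D3(BJ)/def2-SVP in the gas phase. With the other standard state one has a barrier of 25.4 kcal/mol in free energy (harmonic, 1 M) above the separated molecules at ωB97M-V/def2-TZVP//B3LYP-D3(BJ)/def2-SVP in the gas phase.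

What do other levels say on the same geometries? Side by side, the barrier in electronic energy above the separated molecules in the gas phase, always with the saddle point and the minima on both sides as optimised at B3LYP-D3(BJ)/def2-SVP, comes to 11.5 kcal/mol at B3LYP-D3(BJ)/def2-SVP, 10.4 kcal/mol at M06-2X/6-31G(d), 9.3 kcal/mol at PBE0-D3(BJ)/def2-TZVP, 11.8 kcal/mol at ωB97X-D/def2-SVP and 13.4 kcal/mol at ωB97M-V/def2-TZVP.

And a surrounding medium? In the continuum models, going from the gas phase to the SMD (solvation model based on density) continuum model of toluene at B3LYP-D3(BJ)/def2-SVP, in electronic energy, moves the barrier, counted from the separated molecules, by 0.0 kcal/mol, which counts as about the same, and going from the gas phase to the SMD (solvation model based on density) continuum model of acetonitrile at B3LYP-D3(BJ)/def2-SVP, in electronic energy, moves the barrier, counted from the separated molecules, by 0.7 kcal/mol, which counts as about the same.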